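In `COC(=O)C[N+:5](=[CH2:2])[O-:8]` the nitrogen N5 carries a methylene group bearing a methyl ester, while C2 is a bare methylene end and O8 holds the negative charge. In `C[C:9]#[C:1]C` each of C9 and C1 carries one methyl group. The step as a whole is `COC(=O)C[N+:5](=[CH2:2])[O-:8].C[C:9]#[C:1]C>>COC(=O)C[N:5]1[CH2:2][C:9](C)=[C:1](C)[O:8]1`.

As drawn, from left to right, this step is a 1,3-dipolar cycloaddition of a nitrone to an alkyne.

What changes in the drawing? Two bonds form, C2-C9 and O8-C1, and a ring of five atoms closes in the product. C2-N5 drops to a single bond. C9-C1 is triple on the left and double on the right.

How high should the barrier be? The forecaster reasoned that the ester group would exert little push or pull from its place one carbon off the reacting atoms. It reasoned that an unactivated internal alkyne would be a sluggish partner with a wide orbital gap. The forecaster thought that bending the linear alkyne would demand distortion and raise the barrier further.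

What should the step release? The forecaster reasoned that two pi bonds would trade for two sigma bonds. It expected an extra push from the loss of the weak second alkyne pi bond. It reasoned that the weak nitrogen-oxygen single bond of the product would temper this gain. The forecaster concluded that the step should be exothermic.

Now the climb itself. The setting, unless another is named: electronic energy, ωB97M-V/def2-TZVP//B3LYP-D3(BJ)/def2-SVP, the gas phase, with a barrier measured from the separated molecules. The calculation arrives at a 12.2 kcal/mol barrier in electronic energy above the separated molecules at ωB97M-V/def2-TZVP//B3LYP-D3(BJ)/def2-SVP in the gas phase. The blind forecast of 19.0 kcal/mol for the barrier in electronic energy above the separated molecules at ωB97M-V/def2-TZVP//B3LYP-D3(BJ)/def2-SVP in the gas phase was 6.8 kcal/mol too high.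

From where is that climb counted? The complex of the two partners is a starting point of its own, and from it the calculation reaches an 18.2 kcal/mol barrier in electronic energy above the complex of the two partners at ωB97M-V/def2-TZVP//B3LYP-D3(BJ)/def2-SVP in the gas phase. Counted from the complex of the two partners the barrier in electronic energy at B3LYP-D3(BJ)/def2-SVP in the gas phase is 9.3 kcal/mol higher than counted from the separated molecules. One caution: in a basis of this size each partner borrows the other's basis functions once the two are close, which lowers the complex and the transition state by a few kcal/mol against the separated molecules (basis-set superposition).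

What do other levels make of the same structures? With the saddle point and the minima on both sides kept as optimised at B3LYP-D3(BJ)/def2-SVP, the barrier in electronic energy above the separated molecules in the gas phase comes to 6.6 kcal/mol at B3LYP-D3(BJ)/def2-SVP, 11.1 kcal/mol at M06-2X/6-311+G(d,p), 8.2 kcal/mol at M06-2X/6-31G(d), 14.7 kcal/mol at ωB97X-D/def2-TZVP and 12.2 kcal/mol at ωB97M-V/def2-TZVP. Taken one at a time against the geometries' own level, from B3LYP-D3(BJ)/def2-SVP to M06-2X/6-31G(d)//B3LYP-D3(BJ)/def2-SVP the barrier, counted from the separated molecules, rises by 1.6 kcal/mol; both barriers are in electronic energy in the gas phase. Likewise, from B3LYP-D3(BJ)/def2-SVP to M06-2X/6-311+G(d,p)//B3LYP-D3(BJ)/def2-SVP the barrier, counted from the separated molecules, rises by 4.5 kcal/mol; both barriers are in electronic energy in the gas phase. From B3LYP-D3(BJ)/def2-SVP to ωB97X-D/def2-TZVP//B3LYP-D3(BJ)/def2-SVP the barrier, counted from the separated molecules, rises by 8.1 kcal/mol; both barriers are in electronic energy in the gas phase.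

Where does the step lead? The path ends with a -47.5 kcal/mol reaction energy in electronic energy between the minima at the two ends of the path at ωB97M-V/def2-TZVP//B3LYP-D3(BJ)/def2-SVP in the gas phase. The same ends give a -43.7 kcal/mol reaction energy in electronic energy between the minima at the two ends of the path at B3LYP-D3(BJ)/def2-SVP in the gas phase. The two sides come to a -53.5 kcal/mol reaction energy in electronic energy between the separate, relaxed molecules of the two sides at ωB97M-V/def2-TZVP//B3LYP-D3(BJ)/def2-SVP in the gas phase. The blind forecast of -41.0 kcal/mol for the reaction energy in electronic energy between the separate, relaxed molecules of the two sides at ωB97M-V/def2-TZVP//B3LYP-D3(BJ)/def2-SVP in the gas phase was 12.5 kcal/mol too high.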